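I start with what the forecaster had: the drawn structures, the bonds that change, the level and the medium. It had no energy, no length and no bond order from any calculation.

The reactant is `O=[C:3](/[CH:2]=[CH:5]\[N:9]=[CH2:6])[CH2:8]O`. The product is `O=[C-:3]/[CH:2]=[CH:5]\[N+:9](=[CH2:6])[CH2:8]O`. I read off the change. C8 carries the hydroxyl group and sits on the carbonyl carbon C3. C8-C3 breaks. C8-N9 forms. So the hydroxymethyl carbon leaves C3 and ends on the imine nitrogen. In the product as drawn, C3 bears a formal negative charge and N9 a formal positive one. The reacting atoms C8, C3, C2, C5 and N9 make a ring of five atoms at the saddle point.

Now the forecaster's line of thought. The forecaster reasoned that the product separates charge with no solvent to support it. It reasoned that such a step should cost a great deal of energy. The forecaster mistakenly argued that the negative charge on C3 could spread only into the neighbouring carbon-carbon double bond, when that bond is conjugated with the iminium group and the charge can also reach C6. The forecaster also thought that an alkyl shift of this kind would be electronically disfavoured, and it judged that a hydroxymethyl group would bring no special help in a bridging position. The forecaster concluded that the barrier should be very high. The forecaster inferred that the saddle point should look like the product. It pictured the bond to C3 as well stretched, and it pictured the bond to N9 as already fairly short. Its guess for the look of the saddle point was late.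

I go to the geometry. The old bond starts from a C8-C3 distance of 1.53 Å at the reactant end of the path. At the saddle point the optimised structure has a C8-C3 distance of 2.50 Å at the transition state. For this breaking bond, the forecast of 2.20 Å for C8-C3 was 0.30 Å too short. Next I look at the new bond, where the same structure has a C8-N9 distance of 2.26 Å. The forecast of 2.00 Å for C8-N9 was 0.26 Å too short. The path closes this contact to a C8-N9 distance of 1.48 Å at the product end of the path.

How far have the two bonds come? I need a convention here: bond orders are Wiberg bond orders in the IAO basis and charges are IAO charges, at B3LYP-D3(BJ)/def2-SVP. By that count, C8-C3 stands at 78% of its change in bond order at the transition state. On the other side, C8-N9 stands at 30% of its change in bond order. I note the bond orders themselves: C8-C3 with a bond order of 0.21 and C8-N9 with a bond order of 0.28. As for the sequence, along the path C8-C3 changes before C8-N9. I also note that the two forming and breaking bonds have made 54% of their change in bond order on average at the transition state. On where the saddle point stands: the blind forecast that the transition state would be late does not hold: this is a central transition state.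

Now the energies. One statement covers them: energies are given in electronic energy at ωB97M-V/def2-TZVP//B3LYP-D3(BJ)/def2-SVP in the gas phase, unless something else is named, and a barrier is counted from the minimum at the reactant end of the path. The far end of the path comes with a reaction energy of 42.0 kcal/mol in electronic energy between the minima at the two ends of the path at ωB97M-V/def2-TZVP//B3LYP-D3(BJ)/def2-SVP in the gas phase. How high is the climb? With the functional of the geometry I get a barrier of 69.4 kcal/mol in electronic energy above the minimum at the reactant end of the path at B3LYP-D3(BJ)/def2-SVP in the gas phase. A second functional on those structures yields a barrier of 79.7 kcal/mol in electronic energy above the minimum at the reactant end of the path at M06-2X/def2-TZVP//B3LYP-D3(BJ)/def2-SVP in the gas phase. The reference value is a barrier of 81.5 kcal/mol in electronic energy above the minimum at the reactant end of the path at ωB97M-V/def2-TZVP//B3LYP-D3(BJ)/def2-SVP in the gas phase. Against that value, the blind forecast of 55.0 kcal/mol for the barrier in electronic energy above the minimum at the reactant end of the path at ωB97M-V/def2-TZVP//B3LYP-D3(BJ)/def2-SVP in the gas phase was 26.5 kcal/mol too low.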